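Question: for the step `C[c:4]1[n:2][n:6](-c2cccc(-c3ccoc3)c2)[c:8](=O)[o:3]1>>C[C:4]#[N+:2][N-:6]c1cccc(-c2ccoc2)c1.O=[C:8]=[O:3]`, which bonds change between the labelled atoms, and what barrier does the calculation give for it?

As drawn, from left to right, this step is a loss of carbon dioxide from a 1,3,4-oxadiazol-2(3H)-one to a nitrile imine.

A methyl group sits on C4, and an aryl group sits on N6. That aryl group is a phenyl ring carrying a furan ring at its meta position, joined through a furan carbon that has no bond to the furan oxygen. C8, next to N6, carries a carbonyl oxygen that has no label and stands outside the ring. N2 bears no substituent, and its two neighbours are C4 and N6. O3 also bears no substituent, and its two neighbours are C4 and C8. The ring of the reactant `C[c:4]1[n:2][n:6](-c2cccc(-c3ccoc3)c2)[c:8](=O)[o:3]1` is five-membered and runs C4, N2, N6, C8, O3 and back to C4. The drawn reactant has no formal charges.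

Two bonds of this ring break: C4-O3 and N6-C8. No new sigma link forms between separate atoms, and the ring is gone, with two molecules in its place. One of them holds C8, O3 and the carbonyl oxygen, and it is `O=[C:8]=[O:3]`. In it C8-O3 rises to a double bond, and C8 bears two oxygens and nothing else. The other molecule holds C4, N2 and N6, and it is `C[C:4]#[N+:2][N-:6]c1cccc(-c2ccoc2)c1`. In it C4-N2 rises to a triple bond. C4 bears the methyl group and N2, and N6 bears the aryl group. N2 now has a formal positive charge and N6 a formal negative charge.

Both barriers are electronic energies in the gas phase, counted from the reactant at its lowest located minimum, on geometries from B3LYP-D3(BJ)/def2-SVP. This step's barrier reads 54.0 kcal/mol at B3LYP-D3(BJ)/def2-SVP and 59.6 kcal/mol at ωB97M-V/def2-TZVP, a move by +5.6 kcal/mol. Of its class 54 steps are computed alike: for them that move has a median of +5.6 kcal/mol, and eight of ten lie between +5.1 kcal/mol and +6.7 kcal/mol: this step lies inside that span. Add the class's median to a barrier at B3LYP-D3(BJ)/def2-SVP: in eight of ten or more of these steps the sum lay within 1.1 kcal/mol of the barrier at ωB97M-V/def2-TZVP; on a next step of the class allow for as much. For this step the sum is 59.6 kcal/mol and the barrier at ωB97M-V/def2-TZVP 59.6 kcal/mol: 0.0 kcal/mol apart, within the allowance; with nothing added the two barriers lie 5.6 kcal/mol apart; this step is one of the 54 steps counted.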